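In `C=[C:4](C)[CH:8]=O.N[CH:1]=[CH2:7]>>C=[C:4](C)[CH:1](N)[CH2:7][CH:8]=O` the bonds to be made are C4-C1 and C8-C7, and the bond to be broken is C4-C8. What is called its class here: steps of two public data sets, computed anew, whose bonds form, break and change in order between the same elements and in the same pattern as this one's.

What is each molecule? One is methacrolein. Its aldehyde carbon, C8, bears one hydrogen and a doubly bonded oxygen, and it is joined by a single bond to C4. C4 carries a methyl group and is double-bonded to a methylene end that carries no label. The other molecule is vinylamine. Its C1 bears the amino group and one hydrogen and is double-bonded to C7, a methylene end.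

Which atoms of the two molecules become joined? C4 of the aldehyde is joined to C1, the carbon with the amino group, and C8 is joined to C7, the methylene end of vinylamine. The double bond between C1 and C7 is the one that the amine gives up: C1-C7 drops to a single bond. In the aldehyde, C4-C8 is lost.

Which bonds stay as drawn? The double bond from C4 to its methylene end stands on both sides of the arrow, and so does the carbon-oxygen double bond at C8.

What do the reacting atoms make at the saddle point? C4, C1, C7 and C8 form a ring of four atoms there, all of them carbon.

What is new in the product? It is an open chain. C4 now bears C1 in place of the aldehyde carbon, and C1 bears the amino group, one hydrogen and C7, while C7 bears two hydrogens and the aldehyde group.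

Geometries from B3LYP-D3(BJ)/def2-SVP; on them electronic energies in the gas phase, barriers from the separated molecules. At B3LYP/def2-SVP this step's barrier is 53.6 kcal/mol, at B3LYP-D3(BJ)/def2-SVP 46.8 kcal/mol: a move by -6.8 kcal/mol. Over 189 steps of the class, computed alike, that change has a median of -7.1 kcal/mol; its middle eight tenths run from -8.6 kcal/mol to -5.6 kcal/mol: this step lies inside that span. In eight of ten or more of these steps the class's median, added to the barrier at B3LYP/def2-SVP, gave the barrier at B3LYP-D3(BJ)/def2-SVP to within 1.5 kcal/mol: on a next step of the class computed alike allow for that much. On this step itself 53.6 kcal/mol with the median added gives 46.5 kcal/mol, 0.3 kcal/mol from the 46.8 kcal/mol at B3LYP-D3(BJ)/def2-SVP: within that allowance; with nothing added the two barriers lie 6.8 kcal/mol apart; this step is one of the 189 steps counted.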